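`FC(F)[C:4]#[N+:6][CH2-:2].FC(F)(F)[C:1]#[N:7]`

Two bonds have to be made here, C4-C1 and C2-N7, in `FC(F)[C:4]#[N+:6][CH2-:2].FC(F)(F)[C:1]#[N:7]>>FC(F)[C:4]1=[N:6][CH2:2][N:7]=[C:1]1C(F)(F)F`. Nothing on the drawing breaks outright. C2 is the methylene end and carries the formal negative charge. N6 carries the formal positive one. C4 bears the difluoromethyl group, and C1 bears the trifluoromethyl group. C1-N7 and C4-N6 are each drawn triple on the left and double on the right. The drawn product has a five-membered ring: C4, N6, C2, N7 and C1.

The step drawn here, read from left to right, is a 1,3-dipolar cycloaddition of a nitrile ylide to a cyano group.

I fix the structures now. The saddle point and the minima on both sides were optimised at B3LYP-D3(BJ)/def2-SVP. Every other level here is a single point on that set of structures. So my questions are plain. How high is the barrier at the level that found the structures? What does each other level give? And how far does each one stand from the starting value?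

One convention comes before any number: energies are given in electronic energy at B3LYP-D3(BJ)/def2-SVP in the gas phase and a barrier is counted from the complex of the two partners, unless something else is named. I start at home, where the step has a barrier that comes to 3.5 kcal/mol above the complex of the two partners, in electronic energy at B3LYP-D3(BJ)/def2-SVP in the gas phase. I take the next level in line, and the step has a barrier that comes to 4.8 kcal/mol above the complex of the two partners, in electronic energy at B3LYP-D3(BJ)/def2-TZVP//B3LYP-D3(BJ)/def2-SVP in the gas phase. Now I turn to the other functional, beginning with its first basis set, which brings a barrier that comes to 4.5 kcal/mol above the complex of the two partners, in electronic energy at M06-2X/6-31G(d)//B3LYP-D3(BJ)/def2-SVP in the gas phase. The last level in line brings a barrier that comes to 6.1 kcal/mol above the complex of the two partners, in electronic energy at M06-2X/def2-TZVP//B3LYP-D3(BJ)/def2-SVP in the gas phase.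

Now the two ends of the path. I keep the same order of levels. At home, the step has a reaction energy that comes to -63.2 kcal/mol between the minima at the two ends of the path, in electronic energy at B3LYP-D3(BJ)/def2-SVP in the gas phase. Next in line comes a reaction energy that comes to -58.0 kcal/mol between the minima at the two ends of the path, in electronic energy at B3LYP-D3(BJ)/def2-TZVP//B3LYP-D3(BJ)/def2-SVP in the gas phase. The third entry is a reaction energy that comes to -68.9 kcal/mol between the minima at the two ends of the path, in electronic energy at M06-2X/6-31G(d)//B3LYP-D3(BJ)/def2-SVP in the gas phase. The fourth is a reaction energy that comes to -63.4 kcal/mol between the minima at the two ends of the path, in electronic energy at M06-2X/def2-TZVP//B3LYP-D3(BJ)/def2-SVP in the gas phase.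

That leaves the shifts in the barrier. I set each level against the starting one and go through them in turn. I begin with the basis set change: going from B3LYP-D3(BJ)/def2-SVP to B3LYP-D3(BJ)/def2-TZVP//B3LYP-D3(BJ)/def2-SVP, in electronic energy in the gas phase, raises the barrier, counted from the complex of the two partners, by 1.3 kcal/mol. I move to the third level: going from B3LYP-D3(BJ)/def2-SVP to M06-2X/6-31G(d)//B3LYP-D3(BJ)/def2-SVP, in electronic energy in the gas phase, moves the barrier, counted from the complex of the two partners, by 1.0 kcal/mol: the two values count as about the same. I finish with the fourth: going from B3LYP-D3(BJ)/def2-SVP to M06-2X/def2-TZVP//B3LYP-D3(BJ)/def2-SVP, in electronic energy in the gas phase, raises the barrier, counted from the complex of the two partners, by 2.6 kcal/mol.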